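What can be read off the drawings alone? In `[CH:5]#[C:3][CH2:2][C:9](=O)O` the carboxyl carbon C9 sits on C2, a methylene carbon joined to the alkyne carbon C3, and C5 is the terminal carbon of the alkyne. The step is `O=[C:9](O)[CH2:2][C:3]#[CH:5]>>O=[C:9](O)[CH:5]=[C:3]=[CH2:2]`: C9-C5 forms, C2-C9 breaks, and the reacting atoms make a ring of four atoms at the transition state. The partner `[CH:5]#[C:3][CH:2](O)[C:9](=O)O` differs in one group, a hydroxy group in place of one hydrogen on C2. That group therefore sits directly on an atom that loses a bond.

What should such a group do? The forecaster reasoned that the oxygen lone pair would align with the forming pi system as C2 flattened. It thought that the transition state would then share part of the conjugation of the product. It also reasoned that the inductive pull of the hydroxy group on C2 would make the departure of C9 easier. The forecaster thought that an internal attraction between the hydroxyl and the carboxyl group of the reactant would be partly lost as C9 moved toward C5. The forecaster judged that the help at C2 would outweigh this loss. It expected the hydroxy member to have the lower barrier, and it expected a limited gap since the migrating group and the four-atom geometry would be the same in both members.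

Energies are given in electronic energy at ωB97M-V/def2-TZVP//B3LYP-D3(BJ)/def2-SVP in the gas phase, unless something else is named, and a barrier is counted from the minimum at the reactant end of the path. On the direction of the change, the blind forecast that the hydroxy member would have the lower barrier holds: the barrier in electronic energy above the minimum at the reactant end of the path at ωB97M-V/def2-TZVP//B3LYP-D3(BJ)/def2-SVP in the gas phase for the hydrogen member, 80.7 kcal/mol, is higher than that for the hydroxy member, 78.6 kcal/mol. How wide is the gap? In the calculation, the barrier in electronic energy above the minimum at the reactant end of the path at ωB97M-V/def2-TZVP//B3LYP-D3(BJ)/def2-SVP in the gas phase of the hydroxy member lies 2.1 kcal/mol below that of the hydrogen member. The blind forecast of 3.0 kcal/mol for the gap by which the hydroxy member would lie below the other, both barriers taken in electronic energy above the minimum at the reactant end of the path at ωB97M-V/def2-TZVP//B3LYP-D3(BJ)/def2-SVP in the gas phase, came out 0.9 kcal/mol too large, which counts as a hit.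

What has to be known next is the state of the reacting bonds. Bond orders are Wiberg bond orders in the IAO basis, at B3LYP-D3(BJ)/def2-SVP. The hydroxy group stands on C2. The bond to ask about is then C2-C9, the one that breaks at that carbon, and then C9-C5. In the optimised structure, C9-C5 at the transition state of the hydrogen member, 2.14 Å, is shorter than C2-C9, 2.18 Å, and C2-C9 is further along than C9-C5 at the transition state of the hydrogen member. Turning to the hydroxy member, C2-C9 at the transition state of the hydroxy member, 2.19 Å, is longer than C9-C5, 2.11 Å, and at the transition state of the hydroxy member, C2-C9 is further along than C9-C5. Do these values differ between the two? Set side by side, the two members are about the same in the C9-C5 distance, the C2-C9 distance, the mean share of their change in bond order that the two forming and breaking bonds have made and the synchronicity, all at the transition state. And where does the saddle point stand on the path? The transition state is central in both members.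

Where does the step end? The hydrogen member ends at `C=C=CC(=O)O`, the hydroxy member at `O=C(O)C=C=CO`. Then the balance of each step: the reaction energy in electronic energy between the minima at the two ends of the path at ωB97M-V/def2-TZVP//B3LYP-D3(BJ)/def2-SVP in the gas phase for the hydrogen member, -3.7 kcal/mol, and that for the hydroxy member, -4.2 kcal/mol, are about the same.

Does the gap hang on the method used for the energies? The hydrogen member has a barrier for the hydrogen member of 76.6 kcal/mol in electronic energy above the minimum at the reactant end of the path at B3LYP-D3(BJ)/def2-SVP in the gas phase. The hydroxy member has a barrier for the hydroxy member of 72.6 kcal/mol in electronic energy above the minimum at the reactant end of the path at B3LYP-D3(BJ)/def2-SVP in the gas phase.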